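Let us start with the bonds in the step on the board, `c1ccc(O[C@H:6]2[N:1]=[CH:9][CH2:4]2)cc1>>c1ccc(O/[CH:6]=[N:1]\[CH:9]=[CH2:4])cc1`. C4-C6 breaks, C4-C9 rises to a double bond, N1-C6 rises to a double bond, and C9-N1 drops to a single bond. On the left we have a four-membered ring carrying a phenoxy group, and on the right an open chain carrying the same group. As drawn, from left to right, this step is a four-electron ring opening of a 1-azetine.

How high does the saddle point between these two structures stand? And when we say "the barrier", which number do we mean, given that one saddle point can be quoted in several kinds of energy, at several levels and in several media?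

Before we write any number, we fix a convention: unless something else is named, an energy here is an electronic energy at ωB97M-V/def2-TZVP on geometries from B3LYP-D3(BJ)/def2-SVP in the gas phase, and a barrier is counted from the reactant at its lowest located minimum. We start from the bare figure, where the calculation gives a 42.5 kcal/mol barrier in electronic energy above the reactant at its lowest located minimum at ωB97M-V/def2-TZVP//B3LYP-D3(BJ)/def2-SVP in the gas phase. The first correction brings us to a 40.5 kcal/mol barrier in electronic energy with zero-point energy above the reactant at its lowest located minimum at ωB97M-V/def2-TZVP//B3LYP-D3(BJ)/def2-SVP in the gas phase. The thermal terms come next, and we write a 40.6 kcal/mol barrier in enthalpy above the reactant at its lowest located minimum at ωB97M-V/def2-TZVP//B3LYP-D3(BJ)/def2-SVP in the gas phase.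

Now for the free energy of activation, which is the difference in Gibbs energy between the saddle point and the reactant at a stated temperature and standard state. Here the calculation has a 40.5 kcal/mol barrier in free energy (harmonic, 1 atm) above the reactant at its lowest located minimum at ωB97M-V/def2-TZVP//B3LYP-D3(BJ)/def2-SVP in the gas phase. Another standard state gives a 40.5 kcal/mol barrier in free energy (harmonic, 1 M) above the reactant at its lowest located minimum at ωB97M-V/def2-TZVP//B3LYP-D3(BJ)/def2-SVP in the gas phase. Treating the low modes another way, we arrive at a 40.6 kcal/mol barrier in free energy (low modes after Grimme, 1 atm) above the reactant at its lowest located minimum at ωB97M-V/def2-TZVP//B3LYP-D3(BJ)/def2-SVP in the gas phase. With both changes in place, the board carries a 40.6 kcal/mol barrier in free energy (low modes after Grimme, 1 M) above the reactant at its lowest located minimum at ωB97M-V/def2-TZVP//B3LYP-D3(BJ)/def2-SVP in the gas phase.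

Now we hold the geometries and swap the method. In the calculation, the barrier in electronic energy above the reactant at its lowest located minimum in the gas phase, always with the saddle point and the minima on both sides as optimised at B3LYP-D3(BJ)/def2-SVP, comes to 38.8 kcal/mol at B3LYP-D3(BJ)/def2-SVP, 41.2 kcal/mol at B3LYP/6-31G(d), 41.2 kcal/mol at PBE0-D3(BJ)/def2-TZVP, 44.0 kcal/mol at ωB97X-D/def2-SVP and 42.5 kcal/mol at ωB97M-V/def2-TZVP. We draw the steps between these as arrows on the board, and for the first, going from B3LYP-D3(BJ)/def2-SVP to B3LYP/6-31G(d)//B3LYP-D3(BJ)/def2-SVP, in electronic energy in the gas phase, raises the barrier, counted from the reactant at its lowest located minimum, by 2.4 kcal/mol. Beside it, going from B3LYP-D3(BJ)/def2-SVP to PBE0-D3(BJ)/def2-TZVP//B3LYP-D3(BJ)/def2-SVP, in electronic energy in the gas phase, raises the barrier, counted from the reactant at its lowest located minimum, by 2.5 kcal/mol. For the third arrow, going from B3LYP-D3(BJ)/def2-SVP to ωB97X-D/def2-SVP//B3LYP-D3(BJ)/def2-SVP, in electronic energy in the gas phase, raises the barrier, counted from the reactant at its lowest located minimum, by 5.3 kcal/mol.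

Last come the continuum solvents. We begin with one model, where going from the gas phase to a conductor-like polarizable continuum model of acetonitrile at B3LYP-D3(BJ)/def2-SVP, in electronic energy, moves the barrier, counted from the reactant at its lowest located minimum, by 0.9 kcal/mol, which counts as about the same. Keeping that solvent and taking the other model, going from the gas phase to the SMD (solvation model based on density) continuum model of acetonitrile at B3LYP-D3(BJ)/def2-SVP, in electronic energy, raises the barrier, counted from the reactant at its lowest located minimum, by 2.0 kcal/mol. We turn to the second solvent, where going from the gas phase to a conductor-like polarizable continuum model of toluene at B3LYP-D3(BJ)/def2-SVP, in electronic energy, moves the barrier, counted from the reactant at its lowest located minimum, by 0.4 kcal/mol, which counts as about the same. With its other model, going from the gas phase to the SMD (solvation model based on density) continuum model of toluene at B3LYP-D3(BJ)/def2-SVP, in electronic energy, raises the barrier, counted from the reactant at its lowest located minimum, by 1.4 kcal/mol.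

Where does the step lead? We write down a reaction energy in electronic energy between the minima at the two ends of the path at B3LYP-D3(BJ)/def2-SVP in the gas phase that comes to -11.5 kcal/mol. We close with a reaction energy in electronic energy between the minima at the two ends of the path at ωB97M-V/def2-TZVP//B3LYP-D3(BJ)/def2-SVP in the gas phase that comes to -6.5 kcal/mol.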